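The forecaster could see the structures, the bonds that change, the level and the medium, and it could not see a single number of the calculation.

The step as drawn is `CC(=O)c1ccc(-[n:9]2[n:1][n:2][c:3](C)[n:8]2)cc1>>CC(=O)c1ccc([N-:9][N+:8]#[C:3]C)cc1.[N:1]#[N:2]`. As drawn, from left to right, this step is a loss of dinitrogen from a 2,5-disubstituted tetrazole to a nitrile imine. The tetrazole is a ring of five atoms. Around it run N9, N1, N2, C3 and N8. N9 bears the aryl ring, which carries the acetyl group in the para position, and C3 bears the methyl group. The bonds C3-N2 and N9-N1 break, and N1 and N2 depart as dinitrogen. N9, N8 and C3 stay joined in a chain, with the aryl ring on one end and the methyl group on the other.

How costly should this ring opening be? The forecaster reasoned that the tetrazole ring was sturdy. It expected the ring to give up its stabilization before the strong triple bond of dinitrogen paid anything back. The forecaster thought that the acetyl group would spread the negative charge on N9 and lower the cost of releasing N1 from N9. It reasoned that the methyl group would ease the loss of C3-N2 slightly. The forecaster concluded that the sturdiness of the ring would outweigh these small helps.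

What should the saddle point look like? The forecaster reasoned that the nitrile imine was a high-energy dipole. It expected C3-N2 to lag a little behind N9-N1, since the carbon end should be the more firmly held partner. It pictured both ring bonds as stretched at the saddle point, and it judged the geometry central.

How many stages does the calculation find? The path has a single stage. Its saddle point has a single imaginary frequency of 441i cm-1.

How high does the path climb? For the energies, unless something else is named, an energy here is an electronic energy at ωB97M-V/def2-TZVP on geometries from B3LYP-D3(BJ)/def2-SVP in the gas phase, and a barrier is counted from the minimum at the reactant end of the path. The computed step carries a reaction energy in electronic energy between the minima at the two ends of the path at ωB97M-V/def2-TZVP//B3LYP-D3(BJ)/def2-SVP in the gas phase that comes to 18.3 kcal/mol. The climb itself comes out as a 45.4 kcal/mol barrier in electronic energy above the minimum at the reactant end of the path at ωB97M-V/def2-TZVP//B3LYP-D3(BJ)/def2-SVP in the gas phase. The blind forecast of 36.0 kcal/mol for the barrier in electronic energy above the minimum at the reactant end of the path at ωB97M-V/def2-TZVP//B3LYP-D3(BJ)/def2-SVP in the gas phase was 9.4 kcal/mol too low.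

How long do the two ring bonds become? On the carbon side, the calculation has a C3-N2 distance of 1.36 Å at the reactant end of the path and a C3-N2 distance of 1.77 Å at the transition state. The forecast of 1.95 Å for C3-N2 was 0.18 Å too long. On the nitrogen side, the optimised structures show an N9-N1 distance of 1.33 Å at the reactant end of the path and an N9-N1 distance of 2.19 Å at the transition state. The forecast of 2.05 Å for N9-N1 was 0.14 Å too short, which counts as a hit.

The last question is where the saddle point stands on the way to the products. Here bond orders are Wiberg bond orders in the IAO basis and charges are IAO charges, at B3LYP-D3(BJ)/def2-SVP. For the two ring bonds that break, C3-N2 stands at 59% of its change in bond order at the transition state, and N9-N1 stands at 76% of its change in bond order. The two breaking bonds have made 68% of their change in bond order on average. The remaining two bonds on the list appear as N1-N2 with a bond order of 2.52 and C3-N8 with a bond order of 1.91. The blind forecast that the transition state would be central does not hold: the saddle point is late.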